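What barrier stands in front of the step `CC(C)N1CCC(Oc2cc3ccc(C(=O)N4CCCC4)cc3[cH:3][cH:9]2)CC1.[CH3:6]>>CC(C)N1CCC(OC2=Cc3ccc(C(=O)N4CCCC4)cc3[CH:3][C@H:9]2[CH3:6])CC1`, and where does that step come out in energy? As drawn, the step is an attack of a small carbon radical on a carbon of a six-membered aromatic ring.

The answer begins with the drawn structures. The substrate `CC(C)N1CCC(Oc2[cH:9][cH:3]c3cc(C(=O)N4CCCC4)ccc3c2)CC1` meets the methyl radical `[CH3:6]`, whose carbon is C6. One bond forms, C9-C6, and it joins the methyl carbon to the ring carbon C9. C9 carries one hydrogen. One of its ring neighbours bears the ether oxygen, and the other is C3. That oxygen links the fused ring system to a six-membered ring with one nitrogen, and the nitrogen carries an isopropyl group. The amide group stands on the other ring of the fused pair. In the product `CC(C)N1CCC(OC2=Cc3ccc(C(=O)N4CCCC4)cc3[CH:3][C@H:9]2[CH3:6])CC1`, C9 holds both its hydrogen and the methyl group, the C9-C3 bond becomes a single bond, and C3 is drawn as the radical carbon.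

Two questions on geometry are open. How long is the forming bond at the transition state, and what has happened there to the ring bond? The substrate has C9-C3 at 1.36 Å at the reactant end. The transition state shows a C9-C6 distance of 2.20 Å at the saddle and a C9-C3 distance of 1.39 Å in the transition structure. The product has C9-C6 at 1.54 Å at the path's product end and a C9-C3 distance of 1.49 Å at the product end of the path.

Now for the energies: the scale is gas-phase free energy (298 K, 1 atm, low modes treated after Grimme), from the isolated molecules. The neural network potential OrbMol v2 yielded the energies and coordinates. How high is the step? The calculation yields a barrier of 18.4 kcal/mol. And where does it come out? The two sides are separated by a -7.4 kcal/mol reaction energy, between the isolated, relaxed molecules of the two sides. One initial conformer underlies the barrier. The potential mimics ωB97M-V with def2-TZVPD. The energy of the separated reactants was raised by four tenths of a kcal/mol, a correction fitted to DFT on related steps.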